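Look first at what sits on the reacting atoms. The diene `C[c:3]1[cH:7][cH:8][c:9](C)o1` is a five-membered ring with one oxygen, and its carbons C3 and C9, the two next to that oxygen, each carry a methyl group. The partner `[CH2:1]=[CH:6]C(N)=O` is an alkene whose carbon C6 bears a primary amide group, while C1 is a plain methylene end. Which bonds must change? C3-C1 forms and C9-C6 forms, and in the drawn product C7-C8 rises to a double bond, while C1-C6, C3-C7 and C8-C9 drop to single bonds. The whole step is `C[c:3]1o[c:9](C)[cH:8][cH:7]1.NC(=O)[CH:6]=[CH2:1]>>C[C@:3]12O[C@:9](C)([CH:8]=[CH:7]1)[C@@H:6](C(N)=O)[CH2:1]2`, and its saddle point is exo, with the reacting atoms in a ring of six.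

How high would you put it from the structures alone? The forecaster reasoned that the ring oxygen and the two methyl groups push electron density onto the bonding carbons of the diene. It reasoned that the amide group pulls density out of the alkene, and that this pairing should ease the approach. The forecaster thought that breaking the delocalisation of the ring would cost energy on the way up. For the reaction energy it reasoned that trading two pi bonds for two sigma bonds should pay, and that the lost delocalisation and the oxygen bridge would take a share back.

Now you need a convention: what follows is electronic energy at ωB97M-V/def2-TZVP on geometries from B3LYP-D3(BJ)/def2-SVP in the gas phase wherever nothing else is named, with each barrier counted from the separated molecules. For this saddle point the calculation finds a barrier in electronic energy above the separated molecules at ωB97M-V/def2-TZVP//B3LYP-D3(BJ)/def2-SVP in the gas phase that comes to 17.7 kcal/mol. On the height of the step, the blind forecast of 17.5 kcal/mol for the barrier in electronic energy above the separated molecules at ωB97M-V/def2-TZVP//B3LYP-D3(BJ)/def2-SVP in the gas phase lies 0.2 kcal/mol under the calculated value and counts as a hit. The blind forecast of -14.0 kcal/mol for the reaction energy in electronic energy between the separate, relaxed molecules of the two sides at ωB97M-V/def2-TZVP//B3LYP-D3(BJ)/def2-SVP in the gas phase lies 3.0 kcal/mol over the calculated value.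

Is that the only barrier you can quote? Walk through the kinds of energy. With vibrations at their ground level, going from electronic energy to electronic energy with zero-point energy at B3LYP-D3(BJ)/def2-SVP in the gas phase raises the barrier, counted from the separated molecules, by 1.6 kcal/mol. Next, going from electronic energy to enthalpy at B3LYP-D3(BJ)/def2-SVP in the gas phase moves the barrier, counted from the separated molecules, by 0.7 kcal/mol, which counts as about the same. The free energy of activation is the free energy of the saddle point minus that of the starting molecules, thermal and entropy terms included. In its harmonic form, going from electronic energy to free energy (harmonic, 1 atm) at B3LYP-D3(BJ)/def2-SVP in the gas phase raises the barrier, counted from the separated molecules, by 15.2 kcal/mol. With the low modes treated separately you get a barrier in free energy (low modes after Grimme, 1 atm) above the separated molecules at ωB97M-V/def2-TZVP//B3LYP-D3(BJ)/def2-SVP in the gas phase that comes to 33.1 kcal/mol. Changing the standard state leaves a barrier in free energy (low modes after Grimme, 1 M) above the separated molecules at ωB97M-V/def2-TZVP//B3LYP-D3(BJ)/def2-SVP in the gas phase that comes to 31.2 kcal/mol.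

What do other levels say on the same geometries? Side by side, keeping the structures of the saddle point and of the minima on both sides as B3LYP-D3(BJ)/def2-SVP gave them, the barrier in electronic energy above the separated molecules in the gas phase is 14.2 kcal/mol at B3LYP-D3(BJ)/def2-SVP, 17.9 kcal/mol at ωB97X-D/6-311+G(d,p), 16.4 kcal/mol at ωB97X-D/def2-SVP and 17.7 kcal/mol at ωB97M-V/def2-TZVP. Finally the medium: going from the gas phase to a conductor-like polarizable continuum model of acetonitrile at B3LYP-D3(BJ)/def2-SVP, in electronic energy, moves the barrier, counted from the separated molecules, by 0.6 kcal/mol, which counts as about the same, whereas going from the gas phase to the SMD (solvation model based on density) continuum model of toluene at B3LYP-D3(BJ)/def2-SVP, in electronic energy, raises the barrier, counted from the separated molecules, by 1.1 kcal/mol.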